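In `C[C:2](=O)[C@@:8]1(C2CCCC2)[CH:4]=[CH:6][CH:7]=[CH:1]1>>C[C:2](=O)[C@@H:4]1[C:8](C2CCCC2)=[CH:1][CH:7]=[CH:6]1`, C2-C4 has to form and C2-C8 has to break. As drawn, from left to right, this step is a [1,5]-sigmatropic shift of an acyl group around a cyclopentadiene ring. The reactant is a cyclopentadiene whose saturated ring carbon is C8. Five carbons make up that ring: C8, C4, C6, C7 and C1, in that order around it, with C1 joined back to C8. C8 bears no hydrogen. Its two substituents outside the ring are a cyclopentyl group and an acetyl group, and the acetyl group is attached through its carbonyl carbon, C2, which also carries a methyl group and the carbonyl oxygen. C4, C6, C7 and C1 each bear one hydrogen. The two double bonds of the ring are drawn between C4 and C6 and between C7 and C1, with a single bond between C6 and C7. Of the two ring neighbours of C8, C4 is the one that the drawn product joins to C2; C1 stays bonded to C8. The acetyl group stays intact: its methyl group and its oxygen remain on C2, and C2 trades one ring carbon for another as its partner. The cyclopentyl group stays on C8, and no hydrogen changes its carbon. Within the ring, four bonds are rewritten as drawn. C8-C1 rises to a double bond. C6-C7 rises to a double bond. C4-C6 drops to a single bond. C7-C1 drops to a single bond. In the product C4 is the saturated ring carbon, bearing the acetyl group and its hydrogen, and it is a stereocentre drawn as one enantiomer; C8 is now a doubly bonded ring carbon that bears the cyclopentyl group and no hydrogen. In this class one molecule passes through the saddle point; level, geometries and harmonic frequencies: B3LYP-D3(BJ)/def2-SVP; an ideal gas, 298.15 K, 1 atm; barriers count from the reactant at its lowest located minimum. A Gibbs free energy of activation adds to the electronic barrier the changes in zero-point energy, thermal enthalpy and, times minus the temperature, entropy. A correction of -1.2 kcal/mol leads from 19.8 kcal/mol in electronic energy to 18.6 kcal/mol in free energy. One molecule keeps its translation and nearly all its rotation: the entropy term alone comes to -0.2 kcal/mol. In the 145 reactions counted for this class the median correction is -0.6 kcal/mol, four in five from -1.4 kcal/mol to +0.1 kcal/mol; here it lies inside that range. A margin of 0.8 kcal/mol around the electronic barrier less 0.6 kcal/mol took in at least four in five of these reactions: keep it for a further reaction. What the median correction gives here, 19.2 kcal/mol, misses the computed 18.6 kcal/mol by 0.6 kcal/mol: inside the margin.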